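For the step `C[N-:3][N+:8]#[C:6]C(F)(F)F.O=[N+]([O-])[CH:1]=[CH2:7]>>C[N:3]1[N:8]=[C:6](C(F)(F)F)[C@H:1]([N+](=O)[O-])[CH2:7]1`, how far along its path does the saddle point lie, and where does that stand among steps of its class?

At the saddle point the reacting atoms form a ring of five atoms: N3, N8, C6, C1 and C7, in that order around the ring. Three of its links exist in the reactants: N3 to N8 and N8 to C6 in one molecule, C1 to C7 in the other. The remaining two links, C6 to C1 and N3 to C7, join the two molecules.

One molecule, `C[N-:3][N+:8]#[C:6]C(F)(F)F`, has the three-atom unit N3, N8, C6. N3 carries the formal negative charge, N8 carries the formal positive charge, and N8 is triply bonded to C6. The other molecule, `[CH2:7]=[CH:1][N+](=O)[O-]`, is nitroethene, with C1 doubly bonded to C7. The step drawn here, read from left to right, is a 1,3-dipolar cycloaddition of a nitrile imine to an alkene.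

Two bonds form, C6-C1 and N3-C7, and each joins an end of the three-atom unit to an end of the carbon-carbon double bond. C1-C7 drops to a single bond. C6-N8 is drawn as a triple bond on the left and as a double bond on the right. N3 and N8 stay joined. The drawn product `C[N:3]1[CH2:7][C@@H:1]([N+](=O)[O-])[C:6](C(F)(F)F)=[N:8]1` holds all five atoms in one ring, and every atom of both reactants is in it. The formal charges on N3 and N8 are gone in the product, while those of the nitro group stay.

Now the groups at the reacting atoms. N3 carries a methyl group, in the reactant and in the product. C6 carries a trifluoromethyl group. N8 carries no group: its neighbours are N3 and C6. C1 carries the nitro group, bonded through the nitro nitrogen, and one hydrogen. C7 is a methylene end with two hydrogens and no other group. In the product C1 is a stereocentre as drawn, with C6, C7, the nitro nitrogen and a hydrogen as its neighbours. The new bond C6-C1 places the carbon with the trifluoromethyl group next to the carbon with the nitro group, and the new bond N3-C7 places the nitrogen with the methyl group next to the methylene carbon.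

Energies are electronic, at B3LYP-D3(BJ)/def2-SVP in the gas phase, counted from the complex of the two partners; how far a bond has come means the share made of its change in Wiberg bond order between the path's two ends. 5.5 kcal/mol up to the saddle point, -61.9 kcal/mol from end to end of the path. At the saddle point C6-C1 measures 2.37 Å (bond order 0.21) and N3-C7 measures 2.31 Å (bond order 0.25). At the saddle point the two forming bonds have come 22% of their way on the mean; its class, 273 steps computed alike, has a median of 23%, with eight of ten from 19% to 26%: this step lies inside that span. Up to a reaction energy of -56.0 kcal/mol, their median, these steps make up the more downhill half, with saddle points at a median of 22%; the other half at 25%: in this class the bonds have come less far at the saddle points of the more downhill steps; this step is of the more downhill half. Its class beside two others computed alike, in the order of their median reaction energies; each gives that median and the median of how far the bonds have come at the saddle points: this step's own class, 273 steps: -56.0 kcal/mol, 23%; 68 steps of the kind a [2+2] cycloaddition of two ketenes to a cyclobutane-1,3-dione: -27.8 kcal/mol, 39%; 71 steps of the kind a 1,3-dipolar cycloaddition of nitrous oxide to an alkene: +0.9 kcal/mol, 42%. A next step of this step's class has 4 points to allow for around the class's median: eight of ten or more of its steps keep within that; less far the more downhill that next step is. At the more reliable ωB97M-V/def2-TZVP the median reaction energy for the 1,3-dipolar cycloaddition of nitrous oxide to an alkene would be about -5 kcal/mol in place of +0.9 kcal/mol, so over half of the steps counted for it are downhill, not uphill.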